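What could a forecaster see here, and what was hidden? Visible were the two reactants, `C[N:2]=[C:4]=O` and `[H]/N=[CH:3]\[CH:1]=N/[H]`, the single product `[H]/N=[CH:3]\[N:2](C)[C:4](=O)/[CH:1]=N\[H]`, and the bonds that change. Hidden was every number of the calculation. Reading the drawn structures: in the reactants C1 and C3 are bonded to each other, and each carries an imine nitrogen. N2 bears a methyl group and is double-bonded to C4, which is also double-bonded to oxygen. In the product N2 and C4 stand between C3 and C1. C4-C1 forms, N2-C3 forms, and C1-C3 breaks. The four reacting atoms form a ring of four at the transition state.

How did the forecast get from this to its guesses? The forecaster reasoned that a four-centre exchange should be intrinsically costly, because the orbitals could not overlap well around the whole ring of changing bonds. It thought the two imine groups would take up electron density as C1-C3 stretches, and that this should ease the cleavage somewhat. The forecaster judged C4 to be electrophilic enough to accept C1, and it thought N2 would be nucleophilic enough to bond to C3. The barrier was expected to be high all the same. For the geometry, the forecaster pictured a fairly symmetric four-membered arrangement. C1-C3 should be stretched beyond a normal bond without being severed, and N2-C3 should be of comparable length, since the forecaster thought the two events were coupled. With a favourable product and a high intrinsic barrier, the transition state was expected to be central.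

The saddle point and the energies are the RGD1 data set's: electronic energies at B3LYP-D3/TZVP in the gas phase, each side as the set optimised it, each molecule on its own. The set assigned the saddle point to this reaction with a trained classifier and reports no path followed from it at a DFT level. Bond orders (Wiberg, IAO basis) and IAO charges are ours, at B3LYP-D3(BJ)/def2-SVP on the set's geometries.

What has to be known about the geometry? The forming nitrogen-carbon contact is the place to begin. The optimised saddle point has N2-C3 at 1.56 Å at the transition state, and the forecast of 2.00 Å for N2-C3 came out 0.44 Å too long. How stretched is the carbon-carbon bond of the diimine? The same structure shows C1-C3 at 1.74 Å; here the forecast of 2.10 Å for C1-C3 came out 0.36 Å too long. The remaining side of the ring that forms is C4-C1 at 2.20 Å. The four-membered arrangement is thus less symmetric than the forecaster pictured.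

A length alone does not say how much bonding there is. What do the bond orders add? On the two forming bonds: the bond order of N2-C3 at the transition state, 0.74, is larger than that of C4-C1, 0.19. The breaking bond keeps a C1-C3 bond order of 0.66 at the transition state, and the isocyanate's own link shows an N2-C4 bond order of 1.51.

How far has each bond come between reactant and product? Bond by bond: N2-C3 has made 65% of its change in bond order, while C4-C1 has made 20% of its change in bond order. For the bond that breaks, C1-C3 has made 35% of its change in bond order. Set side by side, N2-C3 is further along than C1-C3 at the transition state. How evenly the changes are shared is expressed by a synchronicity of 0.68 at the transition state.

Where does the saddle point then stand between the two sides? As an average, the three forming and breaking bonds have made 40% of their change in bond order on average at the transition state. On the position, the blind forecast that the transition state would be central does not hold: the saddle point is early.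

Only the energies remain to be asked about. How do the two sides compare? The data set's energies give a reaction energy of -13.4 kcal/mol. How high is the way back? In the other direction there is a reverse barrier above the product that comes to 84.3 kcal/mol. And how high is the forward climb? The calculation finds a 70.9 kcal/mol barrier above the separate reactants; the blind forecast of 50.0 kcal/mol for the barrier came out 20.9 kcal/mol too low.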